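The forecaster reasoned from its look at `N([C:7](=[O:2])[O:5][C:3](C)(C)[CH3:4])(C1CCN=CC=1)[C@H](C)CCCN(CC)CC>>C1N=CC=C(N([C@H](C)CCCN(CC)CC)[C:7]([OH:2])=[O:5])C1.C[C:3](=[CH2:4])C` that tertiary C3 could carry much of a positive charge.

The drawing shows a loss of isobutene from a tert-butyl carbamate.

Reading the drawing is the easy part. C7 is the carbonyl carbon, with O2 as its double-bonded oxygen, O5 as its single-bonded oxygen, and a nitrogen as its third neighbour. O5 ties C7 to C3, the central carbon of the tert-butyl group. C4 is one of the three methyl carbons on C3, and H4 is one of the hydrogens on C4. In the products, O2 carries the former H4, and C3 and C4 share the double bond of isobutene. So O2-H4 forms, while O5-C3 and C4-H4 break. C7-O2 turns into a single bond, C7-O5 becomes a double bond, and C3-C4 rises to a double bond.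

The forecaster expected O5-C3 to stretch well ahead of the proton transfer. It pictured the transition state as a tight ion pair of a tert-butyl cation and a carbamate anion. In the gas phase that charge separation should get no help, and the forecaster guessed the barrier with that in mind. The nitrogen on C7 should make O2 more basic, which would help O2 pull the proton. The forecaster argued that the lone pair of that nitrogen would be partly drawn into the enamine and imine unit, and it concluded that the two effects would roughly cancel. The remote amine chain and the stereocentre should matter little.

For H4 the forecaster pictured a bent transfer between C4 and O2. It expected a strongly basic oxygen and an acidic methyl hydrogen to hold H4 close to the middle. It guessed a stretched C4-H4 and a slightly longer O2-H4, since it assumed that the proton transfer would run behind the cleavage of the carbon-oxygen bond.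

What does this step demand in energy? OrbMol v2 (a neural network potential) gave the energies and coordinates. The potential approximates ωB97M-V/def2-TZVPD. Electronic energies were corrected by a small network trained on similar steps at the potential's target DFT level. Gas-phase electronic energy is meant, counted from the minimum at the start of the path. This step has a barrier of 41.4 kcal/mol. The blind forecast of 40.0 kcal/mol for the barrier lies 1.4 kcal/mol under the calculated value. The overall balance of the step comes as a 10.7 kcal/mol reaction energy between the two end minima, the products staying together as one complex. The barrier rests on a single initial conformer.

Next comes the geometry, beginning with the bond to the tert-butyl group. The calculation returns O5-C3 of length 1.46 Å at the reactant end and O5-C3 at 2.16 Å in the transition structure. GFN2-xTB gave the Wiberg bond orders. Around the carbonyl carbon the saddle point shows C7-O2 with a bond order of 1.35 at the saddle point and C7-O5 with a bond order of 1.43. In the part that becomes isobutene it shows C3-C4 with a bond order of 1.36 and O5-C3 with a bond order of 0.22. The two bonds to the moving hydrogen come out as O2-H4 with a bond order of 0.29 and C4-H4 with a bond order of 0.53.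

That leaves the distances around H4. On the oxygen side the optimised structures have O2-H4 measuring 0.98 Å in the path's last minimum and O2-H4 at 1.38 Å at the saddle point. The guess of 1.36 Å for O2-H4 is 0.02 Å shorter than the calculated value. On the carbon side they have C4-H4 of length 1.09 Å at the start of the path and C4-H4 at 1.26 Å in the transition structure. The guess of 1.28 Å for C4-H4 is 0.02 Å longer than the calculated value. The electronic energies hold no zero-point energy, and a hydrogen moves in this step.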